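In `CCOC[C:7]#[CH:8].C[S:4][OH:1]>>CCOC[C:7](=[CH2:8])[S@@:4](C)=[O:1]`, the bonds C8-H1 and C7-S4 have to be made and the bond O1-H1 has to be broken. As drawn, from left to right, this step is a syn addition of a sulfenic acid to an alkyne over five centres, giving the vinyl sulfoxide. On the left stands the terminal alkyne `[CH:8]#[C:7]COCC`, an ether with an ethyl group on one side of its oxygen and a propargyl group on the other; C7 is the inner alkyne carbon, bearing the methylene group of that ether, and C8 is the outer one, bearing a single hydrogen. Beside it stands the sulfenic acid `C[S:4][OH:1]`, in which S4 bears a methyl group and O1, and O1 bears H1. On the right stands one molecule, the vinyl sulfoxide `[CH2:8]=[C:7](COCC)[S@@:4](C)=[O:1]`. H1 passes from O1 to C8, which becomes a methylene end with two hydrogens. C7 now bears S4, the ether's methylene group and C8; the C8-C7 bond, triple in the alkyne, is double in the product. S4 bears the methyl group, C7 and a doubly bound O1, and it is drawn with a defined configuration. The two levels differ in how the energy is computed, not in the structures: the geometries are those of B3LYP-D3(BJ)/def2-SVP; the energies are electronic, in the gas phase; each reaction energy is taken between the separate, relaxed molecules of the two sides. This step's reaction energy is -29.7 kcal/mol at B3LYP-D3(BJ)/def2-SVP and -35.0 kcal/mol at B3LYP-D3(BJ)/def2-TZVP; that is a shift of -5.3 kcal/mol. Among the 289 steps counted for this class, the shift has a median of -5.9 kcal/mol, eight of ten from -6.6 kcal/mol to -4.5 kcal/mol; this step, one of those counted, lies inside that span. With a further step of this class in hand, its reaction energy at B3LYP-D3(BJ)/def2-SVP less 5.9 kcal/mol stands for the one at B3LYP-D3(BJ)/def2-TZVP, with a margin of 1.4 kcal/mol, that span's farthest reach from its median; such a margin covers the move from one level to the other and says nothing of the error left at the second. Applied to this step, the rule turns -29.7 kcal/mol into -35.6 kcal/mol (less 5.9 kcal/mol), where B3LYP-D3(BJ)/def2-TZVP gives -35.0 kcal/mol; the two values lie 0.6 kcal/mol apart, inside the margin.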